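What exactly changes between the two sides of this step?

Start with the drawing, `C[N+:5]([C-:7](C1CCC1)[CH:2]=[CH2:9])=[CH2:6]>>C[N:5]1[C:7](C2CCC2)=[CH:2][CH2:9][CH2:6]1`, and with the groups at its atoms: a cyclobutyl group sits on C7 and a methyl group sits on N5.

The step drawn here, read from left to right, is a 1,5-electrocyclisation of a C-vinyl azomethine ylide.

On the reactant side stands a molecule with an open reacting chain and two formal charges, plus on N5 and minus on C7. N5 is doubly bonded to C6, a methylene end. C7 is singly bonded to C2, and C2 is doubly bonded to C9, the second methylene end. On the product side stands a neutral molecule with a five-membered ring made of N5, C7, C2, C9 and C6. C6-C9 forms, joining the two methylene ends, and it is the one new bond of the step. No pair of atoms bonded on the reactant side is apart on the product side. Two drawn double bonds are gone: N5-C6 drops to a single bond, and C2-C9 drops to a single bond. The new double bond of the product is at C7 and C2: C7-C2 rises to a double bond.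

The geometries, the harmonic frequencies and the energies all come from one level, B3LYP-D3(BJ)/def2-SVP in the gas phase; throughout this class one molecule becomes another; for both reaction energies the reactant side's energy is taken off the product side's: a difference between the reactant and the product, each at its lowest located minimum. The correction of this step is +2.0 kcal/mol: its reaction energy is -41.9 kcal/mol in electronic energy and -39.9 kcal/mol with zero-point energy. Every vibration keeps some energy even at absolute zero, its zero-point energy; the number of molecules stays the same, so no free motion is traded for vibration: the correction comes from vibrations that have grown stiffer or softer. Whatever the class, over 14,077 computed steps in which one molecule becomes another, the largest with 26 non-hydrogen atoms, the middle one of the corrections is 0.0 kcal/mol; four in five stay between -0.9 kcal/mol and +1.8 kcal/mol; for a step whose class is not counted, that gives: the electronic reaction energy as it stands, margin 1.8 kcal/mol. Counting this class alone, 124 steps give a median correction of +2.1 kcal/mol, four in five between +1.8 kcal/mol and +2.5 kcal/mol; this step lies inside that range. Knowing the class sharpens the estimate: add 2.1 kcal/mol to the electronic reaction energy of a further step to reach the one with zero-point energy, margin 0.4 kcal/mol (how far that range reaches from its median); neither margin says how accurate a reaction energy is at this level: each measures the spread of the correction. Here the rule by the count of molecules leaves -41.9 kcal/mol as it stands, and the calculation gives -39.9 kcal/mol: a gap of 2.0 kcal/mol, outside that rule's margin of 1.8 kcal/mol. With the class's median instead, -41.9 kcal/mol plus 2.1 kcal/mol makes -39.8 kcal/mol, 0.1 kcal/mol away from the computed -39.9 kcal/mol, inside the class's margin of 0.4 kcal/mol; here the class's rule comes nearer.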